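What happens, bond by bond, when these two molecules react: `FC(F)[C:1]#[N+:4][S-:9].C/[N:3]=[CH:2]/CC(F)(F)F>>C[N:3]1[S:9][N:4]=[C:1](C(F)F)[C@H:2]1CC(F)(F)F`?

Start with the drawing. Two bonds have to form, C1-C2 and S9-N3, and none has to break outright. C2-N3 drops to a single bond, and C1-N4, drawn triple on the left, is drawn double on the right. The step drawn here, read from left to right, is a 1,3-dipolar cycloaddition of a nitrile sulfide to an imine. This way round is computed here as a rival to the other one; whether partners of these two kinds take it in an experiment is not said here. To name them, partner A is `FC(F)[C:1]#[N+:4][S-:9]`, which bears C1, N4 and S9, and partner B is `C/[N:3]=[CH:2]/CC(F)(F)F`, which bears C2 and N3. In partner A, N4 sits between C1 and S9, and C1 carries a difluoromethyl group. In partner B, C2 carries a trifluoroethyl group and a hydrogen, and N3 carries a methyl group. The product is a five-membered ring.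

Three questions are open. How far have the new bonds come at the transition state? Which partner gives electrons? And what does the climb cost?

Take the geometry. The optimised structure has C1-C2 at 2.13 Å and S9-N3 at 2.63 Å at the transition state. For comparison, the calculation has C1-C2 at 1.54 Å at the product end of the path and S9-N3 at 1.75 Å. To say how far each bond has changed, we need a measure: the bond orders are of Wiberg's kind, in the IAO basis and the charges are IAO charges, at B3LYP-D3(BJ)/def2-SVP. On that measure, the bond order of C1-C2 at the transition state, 0.33, is larger than that of S9-N3, 0.26. What about the two bonds that lose order? The saddle point carries a C1-N4 bond order of 2.07 at the transition state and a C2-N3 bond order of 1.62. And progress, measured against the whole path? C1-C2 stands at 35% of its change in bond order, and S9-N3 stands at 28% of its change in bond order. For the pair, the two forming bonds have made 31% of their change in bond order on average, alongside a synchronicity of 0.88 at the transition state. Where, then, does this point lie between reactant and product, and how many stages does the path have? The path runs in one stage, and the transition state is early.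

Back to the electrons: which partner gives them? The frontier orbitals offer one view: the gap from the HOMO of partner B to the LUMO of partner A at B3LYP-D3(BJ)/def2-SVP, 5.8 eV, is smaller than the gap from the HOMO of partner A to the LUMO of partner B at B3LYP-D3(BJ)/def2-SVP, 6.1 eV. The charge flow offers a second view, in which partner A has given up 0.03 e of charge at the transition state, and partner B has taken up 0.03 e of charge at the transition state.

Now for the energy, where the level is ωB97M-V/def2-TZVP//B3LYP-D3(BJ)/def2-SVP in the gas phase and the energies are given in electronic energy, unless something else is named; a barrier is counted from the separated molecules. How high is the climb? The calculation gives a barrier in electronic energy above the separated molecules at ωB97M-V/def2-TZVP//B3LYP-D3(BJ)/def2-SVP in the gas phase that comes to 12.2 kcal/mol. What does it cost to bend each partner into shape? Here the electronic distortion energy of partner B at B3LYP-D3(BJ)/def2-SVP in the gas phase, 7.6 kcal/mol, is smaller than that of partner A, 17.6 kcal/mol. The interaction between the two bent partners comes in too: the 17.6 kcal/mol of electronic energy to distort partner A, the 7.6 kcal/mol of electronic energy to distort partner B and the electronic interaction energy of -19.2 kcal/mol between them add up to the barrier of 6.0 kcal/mol in electronic energy above the separated molecules at B3LYP-D3(BJ)/def2-SVP in the gas phase. Where does the step end? It closes with a -46.0 kcal/mol reaction energy in electronic energy between the separate, relaxed molecules of the two sides at ωB97M-V/def2-TZVP//B3LYP-D3(BJ)/def2-SVP in the gas phase.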